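`CN1[CH2:8][CH:9]=[C:6](O[Si](C)(C)C)[CH2:3]1>>Cn1[cH:8][cH:9][c:6](O[Si](C)(C)C)[cH:3]1.[H][H]`

`CN1[CH2:8][CH:9]=[CH:6][CH2:3]1>>Cn1[cH:8][cH:9][cH:6][cH:3]1.[H][H]`

Read from left to right, both reactions drawn here are of one class: each is a loss of dihydrogen from a five-membered ring (a 1,4-elimination across the ring).

Both reactions start from a five-membered ring of one nitrogen and four carbons, with a methyl group on the nitrogen and one carbon-carbon double bond, C9-C6. C3 and C8 are the two ring carbons bonded to the nitrogen, and each carries a hydrogen that leaves: H3 on C3 and H8 on C8. In the trimethylsiloxy member and the hydrogen member alike, C3-H3 and H8-C8 break and H8-H3 forms. In the drawn ring, C9-C6 drops to a single bond, C8-C9 rises to a double bond, and C6-C3 rises to a double bond. The one group that differs stands on C6, a ring carbon of the starting double bond and the direct neighbour of C3, which is one of the two carbons that lose a hydrogen. In the trimethylsiloxy member, C6 bears an oxygen bonded to a silicon with three methyl groups; in the hydrogen member, it bears a hydrogen. Each reaction gives dihydrogen and a pyrrole with the methyl group on its nitrogen and the group of its member on C6.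

Which barrier is the lower is said only for gaps over 1.0 kcal/mol; either member's barrier starts from the reactant at its lowest located minimum; the numbers compared are electronic energies in the gas phase; each structure is the one optimised at B3LYP-D3(BJ)/def2-SVP, whatever the level of its energy.

The barriers at B3LYP-D3(BJ)/def2-SVP are 47.5 kcal/mol for the trimethylsiloxy member and 45.2 kcal/mol for the hydrogen member; between the two lies a gap of 2.3 kcal/mol, the hydrogen member being the lower.

At ωB97M-V/def2-TZVP one finds a barrier of 50.0 kcal/mol for the trimethylsiloxy member and of 47.4 kcal/mol for the hydrogen member; between the two lies a gap of 2.6 kcal/mol, the hydrogen member being the lower.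

Set against B3LYP-D3(BJ)/def2-SVP, ωB97M-V/def2-TZVP moves the trimethylsiloxy member's barrier by +2.5 kcal/mol and the hydrogen member's by +2.2 kcal/mol; the gap, the hydrogen member's barrier less the trimethylsiloxy member's, goes from -2.3 kcal/mol to -2.6 kcal/mol: a move of 0.3 kcal/mol.

With 213 pairs of 178 reactions of this class counted, a single barrier moves by a median of 2.7 kcal/mol, the gap of a pair by a median of 0.1 kcal/mol, signs left aside; eight of ten gaps keep within 0.3 kcal/mol; 60 of the pairs have a gap that is called at B3LYP-D3(BJ)/def2-SVP: at ωB97M-V/def2-TZVP the order is kept in 56 of these, turned round in none and too close to call in 4; this pair is one of those counted.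

Turning to a further pair of the class, the gap at ωB97M-V/def2-TZVP is estimated as the gap at B3LYP-D3(BJ)/def2-SVP, plus or minus 0.3 kcal/mol in eight cases of ten; a single barrier is another matter: its median move, 2.7 kcal/mol, is at least twice the gap's, 0.1 kcal/mol; these numbers are on the change of level alone, not on how true either level is.

This pair's gap moves by 0.3 kcal/mol, within the 0.3 kcal/mol that eight of ten keep; and the order stands: the lower barrier is the hydrogen member's at B3LYP-D3(BJ)/def2-SVP and at ωB97M-V/def2-TZVP.

How often such an estimate holds was counted on some computed cases of the class; for further cases it may hold less often.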